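Start with what hangs on the reacting atoms in `N[O:3]/[C:4](O)=C\[CH:8]=[CH2:9]>>N[O:3][CH2:9][C@@H:8]1C=[C:4]1O`: C4 carries a hydroxyl group and the aminooxy oxygen O3, whose other neighbour is the amino nitrogen, while C8 and C9 make up the vinyl end of the chain. What changes in this step is this: a carbon-carbon bond forms, a carbon-oxygen bond forms, a carbon-oxygen bond breaks and a carbon-carbon double bond becomes a single bond; the class of this step holds steps that start from one molecule, taken from a public data set and computed anew, that share one pattern of such changes with it. For the class it counts which bonds change and which of them share an atom, nothing else in the molecule; no member has more than 10 non-hydrogen atoms. The reactant is one open-chain molecule, a conjugated diene of four carbons: one double bond runs from C4 to an unlabelled methine carbon, the other joins C8 and C9, and that methine carbon stands directly between C4 and C8. C8 bears one hydrogen and C9 bears two. O3 is the atom that changes partner: C4-O3 breaks and C9-O3 forms. C4-C8 forms across the methine carbon. C8-C9 drops to a single bond. At the saddle point C4, C8, C9 and O3 make a ring of four atoms. The product is a cyclopropene, and its three-membered ring, new in this step, consists of C4, C8 and the methine carbon. C4 now has the hydroxyl group as its one substituent, C8 bears a hydrogen and the side chain, and C9 is the methylene of that side chain, bonded to O3.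
Geometries from B3LYP-D3(BJ)/def2-SVP; on them electronic energies in the gas phase, barriers from the minimum at the reactant end of the path. Between B3LYP/def2-SVP and B3LYP-D3(BJ)/def2-SVP this step's barrier moves by -0.4 kcal/mol: from 98.1 kcal/mol to 97.7 kcal/mol. Over 125 steps of the class, computed alike, that change has a median of -0.6 kcal/mol; its middle eight tenths run from -1.5 kcal/mol to +0.1 kcal/mol: this step lies inside that span. The class's median move, -0.6 kcal/mol, is smaller than the allowance, so it is the allowance that counts; for a next step of this class computed alike, add the class's median to its barrier at B3LYP/def2-SVP and allow 0.9 kcal/mol either way for the barrier at B3LYP-D3(BJ)/def2-SVP: eight of ten or more of the counted steps lay inside. Taken as it is, this step's barrier at B3LYP/def2-SVP misses the one at B3LYP-D3(BJ)/def2-SVP by 0.4 kcal/mol; the sum with the median, 97.5 kcal/mol, is 0.2 kcal/mol off, within the allowance. This step belongs to the 125 steps counted.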